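`C[C@@:7]1(C2CCC2)[CH2:8][CH:1]=[N:5]1>>C/[C:7](C1CCC1)=[N:5]\[CH:1]=[CH2:8]`

`C[C@@:7]1(c2ccncc2)[CH2:8][CH:1]=[N:5]1>>C/[C:7](c1ccncc1)=[N:5]\[CH:1]=[CH2:8]`

The two reactions shown share their class: either one, taken from left to right as drawn, is a four-electron ring opening of a 1-azetine.

The cyclobutyl member and the 4-pyridyl member share one core: a four-membered ring of C7, C8, C1 and N5, with a double bond between C1 and N5, a methylene at C8 and a methyl group on C7. The left-hand side of each reaction holds that one ring compound, and the right-hand side holds one open-chain compound made of the same atoms. C8-C7 breaks, and the ring is gone. C8-C1 rises to a double bond, N5-C7 rises to a double bond, and C1-N5 drops to a single bond. The open chain runs C8, C1, N5, C7, with C8 as a methylene end.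

The one group that changes is the second substituent on C7: a cyclobutyl group in the cyclobutyl member, a 4-pyridyl group in the 4-pyridyl member. On both sides it sits directly on an atom whose bonds change. On the left-hand side, C7 is a ring atom bonded to C8 and N5; on the right-hand side, it is the chain carbon bonded to N5. The cyclobutyl group is attached through one of its ring carbons, the 4-pyridyl group through the ring carbon opposite its nitrogen.

Neither the kind of energy nor the level changes: each number is an electronic reaction energy at B3LYP-D3(BJ)/def2-SVP; in the solvent model no structure is relaxed again: reactants and products stand as optimised in the gas phase; either member's reaction energy is a difference between the reactant and the product, each at its lowest located minimum: right-hand side less left-hand side; which member has the lower, that is the more negative, reaction energy is said only for differences above 1.0 kcal/mol.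

In the gas phase, -8.5 kcal/mol is computed as the reaction energy of the cyclobutyl member, -11.7 kcal/mol as that of the 4-pyridyl member; the two differ by 3.2 kcal/mol, with the 4-pyridyl member the lower.

The cyclobutyl member's reaction energy in a conductor-like polarizable continuum model of toluene amounts to -8.2 kcal/mol, the 4-pyridyl member's to -11.3 kcal/mol, so that the 4-pyridyl member lies 3.1 kcal/mol lower.

The difference, the 4-pyridyl member's reaction energy less the cyclobutyl member's, is itself a reaction energy: that of a formal exchange, the 4-pyridyl member's reaction run forwards and the cyclobutyl member's run backwards.

On going from the gas phase to the conductor-like model of toluene the reaction energy of the cyclobutyl member shifts by +0.3 kcal/mol, the one of the 4-pyridyl member by +0.4 kcal/mol: the difference goes from -3.2 kcal/mol to -3.1 kcal/mol, a change of 0.1 kcal/mol.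

In this class, where 313 pairs of 264 reactions are counted, this change of medium shifts a reaction energy by 0.5 kcal/mol and the difference within a pair by 0.2 kcal/mol, median sizes; in eight pairs out of ten the difference changes by at most 0.5 kcal/mol; a lower member is named in the gas phase in 232 pairs; in the conductor-like model of toluene that member stays lower in 225, gives way in none, and the call is too close in 7; this pair was itself counted.

Looking ahead to the next pair of this class, take the difference as it stands in the gas phase and use that value in the conductor-like model of toluene: eight pairs out of ten stay within 0.5 kcal/mol; the ranking is kept in 225 of 232 ranked pairs; one reaction energy alone shifts by 0.5 kcal/mol in the median, at least double the 0.2 kcal/mol of a difference; agreement between the two settings is counted; the accuracy of the continuum model is a separate matter.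

In this pair the difference changes by 0.1 kcal/mol, within the rule's 0.5 kcal/mol; the ranking is the same both times: the 4-pyridyl member lies lower in the gas phase and in the conductor-like model of toluene.

How often such an estimate holds was counted on some computed cases of the class; for further cases it may hold less often.

The gas-phase reaction energies are better taken from ωB97M-V/def2-TZVP, which on the same geometries gives -3.6 kcal/mol for the cyclobutyl member and -4.7 kcal/mol for the 4-pyridyl member. In toluene, by the same solvent shifts as above, they become -3.3 kcal/mol for the cyclobutyl member and -4.3 kcal/mol for the 4-pyridyl member, so there the two reaction energies are too close to rank.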